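A: On seeing `C=C[C:3]1([NH2:1])[O:7][CH:6]1N` and `C=C[C:3](=[O:7])[CH:6](N)[NH2:1]`, the forecaster thought of a ring opening tied to a shift of an amino group from one ring carbon to its neighbour. The three-membered ring is made of C3, C6 and O7. C3 bears the vinyl group and the amino nitrogen N1, and C6 bears the other amino group.

B: Which bonds have to change, read off the drawing alone?

A: C6-O7 breaks, C3-N1 breaks, and C6-N1 forms. In the product C3 is a carbonyl carbon, so C3-O7 rises to a double bond. The reacting atoms N1, C3, O7 and C6 make a ring of four.

B: How did the forecaster get from there to a barrier?

A: The forecaster reasoned that opening the small ring would push the step forward. It reasoned that a neutral ring oxygen would leave with no help from an acid. It also thought that the migrating nitrogen would have to bridge two carbons while carrying its own lone pair. Against that, the forecaster held that the second amino group would steady C6 while C6 gave up its oxygen. The forecaster argued that the vinyl group would ease the building of the carbonyl at C3. From this balance it guessed a barrier.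

B: And the geometry at the saddle point?

A: The forecaster pictured the amino group roughly midway in its bridging. It expected the old bond to C3 to be stretched and the new bond to C6 to be still long. The forecaster reasoned that the new bond would form late in a nitrogen shift of this kind. It expected the ring opening to be advanced, and it judged that this would balance an unfinished migration. So the transition state should be central overall.

B: Then the geometry from the calculation. Where do the three bonds stand?

A: The reactant minimum has C6-O7 at 1.44 Å at the reactant end of the path and C3-N1 at 1.42 Å. The saddle point shows C6-N1 at 2.07 Å and C6-O7 at 2.39 Å and C3-N1 at 1.55 Å at the transition state. On the product side the calculation gives C6-N1 at 1.47 Å at the product end of the path.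

B: Lengths are one yardstick. What do the bond orders say?

A: A word on definitions: charges are IAO charges and bond orders are Wiberg bond orders in the IAO basis, at B3LYP-D3(BJ)/def2-SVP. By that yardstick, C6-O7 has covered 91% of the way to its product bond order at the transition state. For the nitrogen, C6-N1 has covered 31% of the way to its product bond order, and C3-N1 has covered 28% of the way to its product bond order.

B: So how do the oxygen bond and the old nitrogen bond compare?

A: At the saddle point the bond order of C3-N1 at the transition state, 0.78, is larger than that of C6-O7, 0.13. The calculation also finds C3-O7 with a bond order of 1.34 at the transition state. As for the sequence, along the path C6-N1 lags behind C6-O7, and along the path C3-N1 lags behind C6-O7.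

B: Is there any pause between these events?

A: The calculation finds that along the path the bonds change in one stage. Averaged, the three forming and breaking bonds have made 50% of their change in bond order on average at the transition state.

B: Where does the charge go while the oxygen departs from C6?

A: The calculation gives a charge of -0.48 e on O7 at the reactant end of the path and then a charge of -0.70 e on O7 at the transition state. On the carbon it leaves, it gives a charge of 0.16 e on C6 at the reactant end of the path and then a charge of 0.10 e on C6 at the transition state.

B: Now the energies. What is the convention?

A: For the energies, what follows is electronic energy at M06-2X/def2-TZVP on geometries from B3LYP-D3(BJ)/def2-SVP in the gas phase wherever nothing else is named, with each barrier counted from the minimum at the reactant end of the path. The calculation gives a barrier of 36.5 kcal/mol in electronic energy above the minimum at the reactant end of the path at M06-2X/def2-TZVP//B3LYP-D3(BJ)/def2-SVP in the gas phase.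

B: How does that number depend on the functional?

A: Across the levels, the same saddle point gives a barrier in electronic energy above the minimum at the reactant end of the path in the gas phase of 33.9 kcal/mol at B3LYP-D3(BJ)/def2-SVP, 34.2 kcal/mol at ωB97M-V/def2-TZVP and 36.5 kcal/mol at M06-2X/def2-TZVP. For the step as a whole the calculation gives a reaction energy of -9.9 kcal/mol in electronic energy between the minima at the two ends of the path at M06-2X/def2-TZVP//B3LYP-D3(BJ)/def2-SVP in the gas phase.

B: Take the guesses one by one, then. The height?

A: On the height, the blind forecast of 35.0 kcal/mol for the barrier in electronic energy above the minimum at the reactant end of the path at M06-2X/def2-TZVP//B3LYP-D3(BJ)/def2-SVP in the gas phase came out 1.5 kcal/mol too low, which counts as a hit.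

B: The place of the saddle point on the path?

A: On that point, the blind forecast that the transition state would be central holds: the saddle point is central.

B: The new bond to nitrogen?

A: For that length, the blind forecast of 2.10 Å for C6-N1 at the transition state came out 0.03 Å too long, which counts as a hit.

B: And the old one?

A: There, the forecast of 1.95 Å for C3-N1 came out 0.40 Å too long.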